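Let us take a ring that falls apart, and begin with what the forecaster could see and what not. It could see the drawn structures, the list of bonds that change, and the method to be used. It saw no number of the calculation at all. You are in the same position for the next few minutes.

The reactant is `CC(N)[C:4]1=N[C:3](C)(C)[CH2:1][O:2]1`, a five-membered ring. The products are `CC(N)[C:4]1=N[C:3]1(C)C`, a three-membered ring, and `[O:2]=[CH2:1]`. What has to happen between these pictures? C3-C1 breaks and C4-O2 breaks, and C3-C4 forms as a new bond. C1-O2 is drawn single in the reactant and rises to a double bond in the product. The reacting atoms C1, O2, C3 and C4 make up a ring of four atoms at the saddle point.

Now the forecast. The forecaster reasoned that the products would lie high in energy, since a three-membered ring with a double bond inside it is made from a five-membered one. It reasoned that the transition state should therefore look like the products. The new bond between C3 and C4 was expected to be fairly short at that point, and the bond between C4 and O2 was expected to be well stretched. The forecaster argued that breaking two ring bonds to make the small ring should demand a large barrier. It concluded that the transition state would be late.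

Then the calculation. What does the saddle point look like? The calculation gives lengths of 1.74 Å for C3-C4 and 1.90 Å for C3-C1 and 2.13 Å for C4-O2 at the transition state. Lengths alone do not tell you each bond's share of its change, and for that you need bond orders. A word on what they mean here: bond orders are Wiberg bond orders in the IAO basis and charges are IAO charges, at B3LYP-D3(BJ)/def2-SVP on the data set's geometries. The calculation gives C3-C4 with a bond order of 0.49 at the transition state and C3-C1 with a bond order of 0.51. For the carbon-oxygen bond of the ring it gives C4-O2 with a bond order of 0.20, and for the bond inside the leaving fragment C1-O2 with a bond order of 1.33. How far has each bond come? In shares of the change: C3-C4 has made 51% of its change in bond order, and C3-C1 has made 46% of its change in bond order. For the third bond, C4-O2 has made 81% of its change in bond order. On the two bonds at C4: at the transition state, C4-O2 is further along than C3-C4. On the two bonds at C3: C3-C4 and C3-C1 are about equally far along at the transition state. As an overall figure, on average the three forming and breaking bonds stand at 59% of their change in bond order at the transition state, and the calculation also gives a synchronicity of 0.82 at the transition state. Where does the charge sit? The calculation puts -0.60 e on O2 at the transition state and 0.32 e on C4.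

Now the energies, and the convention comes before them: barriers are counted from the reactant as the data set optimised it on its own; unless something else is named they are given in electronic energy, in the gas phase, at B3LYP-D3/TZVP. The RGD1 data set gives the energies, at B3LYP-D3/TZVP; ours, on the set's geometries, are the bond orders and charges, at B3LYP-D3(BJ)/def2-SVP; the set assigned the saddle point to this reaction with a trained classifier, and it reports no path followed from it at a DFT level. How high is the climb? The calculation gives a barrier of 109.8 kcal/mol in electronic energy at B3LYP-D3/TZVP in the gas phase (above the reactant as the data set optimised it on its own). Between the two sides it gives a 56.5 kcal/mol reaction energy in electronic energy at B3LYP-D3/TZVP in the gas phase (between the molecules of the two sides, each as the data set optimised it on its own). For the way back it gives a 53.3 kcal/mol reverse barrier in electronic energy at B3LYP-D3/TZVP in the gas phase (above the separate products, each as the data set optimised it on its own).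

That leaves the verdicts, one item at a time. On the new bond: the blind forecast of 2.05 Å for C3-C4 at the transition state came out 0.31 Å too long. On the carbon-oxygen bond that breaks: the forecast of 1.95 Å for C4-O2 came out 0.18 Å too short. On the position of the saddle point: the blind forecast that the transition state would be late does not hold: this is a central transition state. On the height: the blind forecast of 57.0 kcal/mol for the barrier in electronic energy at B3LYP-D3/TZVP in the gas phase (above the reactant as the data set optimised it on its own) came out 52.8 kcal/mol too low.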